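Exam question: follow the step `COc1cccc[n:6]1.C[CH:4](C)[Br:1]>>COc1cccc[n+:6]1[CH:4](C)C.[Br-:1]` along its path, and state where its transition state lies, in what order its bonds change and how high its barrier is.

Answer. The ring of `COc1cccc[n:6]1` has six atoms. A methoxy group sits on the ring carbon next to N6. The carbon C4 of `C[CH:4](C)[Br:1]` is a secondary carbon: it carries two methyl groups and Br1. Two bonds change: N6-C4 forms and C4-Br1 breaks. In the drawn product N6 bears a formal positive charge, and Br1 stands alone as the bromide anion.

The step drawn here, read from left to right, is a Menshutkin-type alkylation of an azine at nitrogen by an alkyl halide.

The forecaster reasoned that the methoxy group beside N6 would hamper attack on a branched carbon. It reasoned that the two methyl groups on C4 would obstruct attack from the back side. The forecaster concluded that both groups should push the barrier up. The forecaster pictured a single concerted stage through one transition state. The forecaster assumed that the polar medium would stabilise the separating charges. It reasoned that C4 could tolerate some carbocation character. It expected C4-Br1 to stretch ahead of the forming N6-C4. The forecaster argued that charge separation from neutral partners should put the transition state late.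

Now to the calculation: the level is B3LYP-D3(BJ)/ma-def2-SVP (with p functions on hydrogen) in a conductor-like polarizable continuum model of acetonitrile and the energies are given in electronic energy, unless something else is named; a barrier is counted from the complex of the two partners; the geometries were optimised in that medium too. Bond orders are Wiberg bond orders in the IAO basis.

The atoms to watch are N6, C4 and Br1: at 3% of the stretch of the path in which the bonds change the electronic energy at B3LYP-D3(BJ)/ma-def2-SVP (with p functions on hydrogen) in a conductor-like polarizable continuum model of acetonitrile is 7.2 kcal/mol above the complex of the two partners, with N6-C4 at 2.84 Å (bond order 0.02), C4-Br1 at 2.19 Å (0.81).

Do N6-C4 and C4-Br1 change together or one after the other? The blind forecast that C4-Br1 would change before N6-C4 along the path holds: along the path C4-Br1 changes before N6-C4. Each bond has its own midpoint: C4-Br1 reaches half of its change at 38% of the stretch of the path in which the bonds change, and N6-C4 reaches half of its change at 66% of that stretch.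

Where does the transition state lie? The transition state lies at 45% of that stretch. The blind forecast that the transition state would be late does not hold: the two forming and breaking bonds have made 42% of their change in bond order at the transition state, on average: by that measure (under 40% early, over 60% late) it is central; where it lies on the way, in per cent of the stretch, is another measure.

The distances around C4 at the saddle point are these: at 45% of the stretch of the path in which the bonds change the electronic energy at B3LYP-D3(BJ)/ma-def2-SVP (with p functions on hydrogen) in a conductor-like polarizable continuum model of acetonitrile is 16.5 kcal/mol above the complex of the two partners, with N6-C4 at 2.38 Å (bond order 0.21), C4-Br1 at 2.68 Å (0.36). At the transition state, C4-Br1 is further along than N6-C4.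

How many stages does the path have? The blind forecast that the path would run in one stage holds: the path runs in one stage.

How high is the barrier? The calculation arrives at a barrier in electronic energy above the complex of the two partners at ωB97M-V/def2-TZVP//B3LYP-D3(BJ)/ma-def2-SVP (with p functions on hydrogen) in a conductor-like polarizable continuum model of acetonitrile that comes to 21.8 kcal/mol. The optimised path itself has a barrier in electronic energy above the complex of the two partners at B3LYP-D3(BJ)/ma-def2-SVP (with p functions on hydrogen) in a conductor-like polarizable continuum model of acetonitrile that comes to 16.5 kcal/mol. The blind forecast of 26.0 kcal/mol for the barrier in electronic energy above the complex of the two partners at B3LYP-D3(BJ)/ma-def2-SVP (with p functions on hydrogen) in a conductor-like polarizable continuum model of acetonitrile came out 9.5 kcal/mol too high.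

At 45% of the stretch of the path in which the bonds change the path is not yet at its end: the energy there lies 35.4 kcal/mol above the minimum at the product end of the path. The step has a -18.9 kcal/mol reaction energy in electronic energy between the minima at the two ends of the path at B3LYP-D3(BJ)/ma-def2-SVP (with p functions on hydrogen) in a conductor-like polarizable continuum model of acetonitrile.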